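Reading the groups off `C/[C:5](C[C:2](=O)[CH2:8]O)=[CH:6]\N>>C[C:5]1([CH:6](N)[CH2:8]O)C[C:2]1=O` as drawn: C6 is an alkene carbon with an amino group and one hydrogen on it. Its double-bond partner C5 bears a methyl group and a methylene carbon, and that methylene links C5 to the ketone carbon C2. C2 carries the carbonyl oxygen and C8, and C8 is the carbon of a hydroxymethyl group. Steps of two public data sets, computed anew, with the same pattern of forming, breaking and order-changing bonds between the same elements make up its class.

The reactant is an open chain of five carbons, running C6, C5, the methylene, C2 and C8, with a methyl branch at C5, the amino group at one end and the hydroxyl group at the other. Four of these carbons react: C2, C5, C6 and C8. At the saddle point these reacting atoms form a ring of four atoms. C8-C2 breaks, so the hydroxymethyl group comes off the ketone carbon. C8-C6 forms, and that group now stands on C6, the carbon with the amino group. C2-C5 forms. C5-C6 drops to a single bond. No hydrogen changes its carbon in this step, and the nitrogen and both oxygens stay on the carbons that hold them in the reactant.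

The product `C[C:5]1([CH:6](N)[CH2:8]O)C[C:2]1=O` is new in its three-membered ring of C2, C5 and the methylene carbon: a cyclopropanone, with the carbonyl group at C2. C5 is now a ring carbon with four carbon neighbours, and C6 is the carbon of its side chain, bearing the amino group, one hydrogen and C8.

Electronic energies in the gas phase, barriers from the minimum at the reactant end of the path; both levels on geometries from B3LYP-D3(BJ)/def2-SVP. 82.4 kcal/mol at B3LYP/def2-SVP, 80.3 kcal/mol at B3LYP-D3(BJ)/def2-SVP: this step's barrier moves by -2.1 kcal/mol between the two. The class's own record, 256 steps computed alike: a median move of -0.5 kcal/mol, eight of ten from -1.8 kcal/mol to +0.2 kcal/mol: this step lies under the lower end of that span. A small median move, -0.5 kcal/mol: what counts on a next step of this class computed alike is the allowance, 1.3 kcal/mol around the barrier at B3LYP/def2-SVP with the median added: it held in eight of ten or more of these steps. On this step itself 82.4 kcal/mol with the median added gives 81.9 kcal/mol, 1.6 kcal/mol from the 80.3 kcal/mol at B3LYP-D3(BJ)/def2-SVP: outside that allowance; without the median added the miss is 2.1 kcal/mol; this step is itself among the 256 steps counted.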